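Which atoms change in this step, and what margin should I keep for a further step of its class?

Start with the groups at the reacting atoms in `CC(C)C/[C:9](=[CH:1]/[CH-:6][N+:3](C)=[CH2:2])[CH3:7]>>CC(C)C[C:9](/[CH:1]=[CH:6]\[N:3](C)[CH3:2])=[CH2:7]`: C7 is a methyl carbon holding H7 and two further hydrogens, and it stands on C9, which also bears an isobutyl group and is double-bonded to C1; C2 is a methylene carbon double-bonded to N3, and N3 also bears a methyl group and C6.

As drawn, from left to right, this step is a [1,6] shift of hydrogen from a methyl group, cis to the dipole on the far carbon of the vinyl group, to the methylene end of a vinyl azomethine ylide, giving an N-methyl-1-aminodiene.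

On the reactant side, N3 carries a formal positive charge, and C6, a carbon with one hydrogen that is joined to C1, carries a formal negative charge. The product side is a neutral amine, in which N3 bears two methyl groups, one of them built from C2 and H7. H7 passes from C7 to C2: H7-C2 is the new bond, and H7-C7 is lost. C7-C9 rises to a double bond, and C7 becomes a terminal methylene carbon. C9-C1 drops to a single bond, and C1-C6 rises to a double bond. N3-C2 drops to a single bond. As drawn in the product, N3 and C9 stand cis across C1-C6.

One set of geometries, optimised at B3LYP-D3(BJ)/def2-SVP, serves both levels; a reaction energy is the difference between the reactant and the product, each at its lowest located minimum; all energies are electronic energies in the gas phase. At B3LYP-D3(BJ)/def2-SVP this step's reaction energy is -17.7 kcal/mol; at ωB97M-V/def2-TZVP it is -23.1 kcal/mol: a shift of -5.4 kcal/mol. Over 127 counted steps of this class, the shift has a median of -4.5 kcal/mol, eight of ten from -5.7 kcal/mol to -3.3 kcal/mol; this step is among those counted and lies inside that span. With a further step of this class in hand, the class's rule gives that step's reaction energy at ωB97M-V/def2-TZVP as the one at B3LYP-D3(BJ)/def2-SVP less 4.5 kcal/mol, usually to within 1.2 kcal/mol (how far that span reaches from its median); it is the shift's spread that the margin measures: how near either level comes to the true value is another matter. Applied to this step, the rule turns -17.7 kcal/mol into -22.2 kcal/mol (less 4.5 kcal/mol); the calculation at ωB97M-V/def2-TZVP has -23.1 kcal/mol, 0.9 kcal/mol away, inside the margin; without the median shift the two values lie 5.4 kcal/mol apart.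

How often such an estimate holds was counted on some computed cases of the class; for further cases it may hold less often.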